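A: The forecaster thought of one thing on seeing the structures: a fragile azo bridge.

B: Draw the step for me.

A: Here it is: `C[C@H]1[C@H](C(F)(F)F)[C@H:2]2[N:4]=[N:3][C@@H:8]1[CH:6]=[N:1]2>>C[C@H]1[C@H](C(F)(F)F)[CH:2]=[N:1][CH:6]=[CH:8]1.[N:3]#[N:4]`.

B: Read it off.

A: C2 and C8 are the bridgeheads. N3 and N4 form a double-bonded bridge between them, C6 and N1 form a second one, and the carbons bearing the methyl and trifluoromethyl groups form the third. The step drawn here, read from left to right, is a retro-Diels-Alder loss of dinitrogen from the bridged adduct of an azine and an alkene or allene.

B: Which bonds change as drawn?

A: C8-N3 and N4-C2 break. N3-N4 rises to a triple bond in dinitrogen, C2-N1 rises to a double bond and C8-C6 rises to a double bond, while N1-C6 drops to a single bond. The remaining ring has six atoms: C2, N1, C6, C8 and the two substituted carbons.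

B: What did the forecaster make of the height of the climb?

A: The forecaster expected a strong driving force from the departing dinitrogen and from conjugation in the remaining ring. It reasoned that this drive should keep the barrier down.

B: And the look of the saddle point?

A: The forecaster concluded that so exothermic a step should have an early transition state. It expected the two breaking bonds to be stretched past bonding distance, with the nitrogen fragment still close to the ring.

B: Which of the two did it stretch more?

A: It expected N4-C2 to be slightly longer than C8-N3. The forecaster reasoned that radical character at C2 should be stabilised by the neighbouring N1.

B: Then the calculation. Where do the two ends stand?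

A: Unless the sentence names something else, read every energy as electronic energy at ωB97M-V/def2-TZVP on geometries from B3LYP-D3(BJ)/def2-SVP in the gas phase and every barrier as measured from the reactant at its lowest located minimum. For the whole step the calculation finds a reaction energy of -33.4 kcal/mol between the separate, relaxed molecules of the two sides, in electronic energy at ωB97M-V/def2-TZVP//B3LYP-D3(BJ)/def2-SVP in the gas phase.

B: And the climb?

A: The saddle point carries a single imaginary frequency of 503i cm-1. The step faces a barrier of 11.0 kcal/mol above the reactant at its lowest located minimum, in electronic energy at ωB97M-V/def2-TZVP//B3LYP-D3(BJ)/def2-SVP in the gas phase. The blind forecast of 22.0 kcal/mol for the barrier in electronic energy above the reactant at its lowest located minimum at ωB97M-V/def2-TZVP//B3LYP-D3(BJ)/def2-SVP in the gas phase proved 11.0 kcal/mol too high.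

B: Now the lengths. What happens to C8-N3?

A: The bond runs from C8-N3 measuring 1.51 Å at the reactant end of the path to C8-N3 measuring 1.85 Å at the transition state. The forecast of 2.05 Å for C8-N3 proved 0.20 Å too long.

B: And N4-C2?

A: That bond runs from N4-C2 measuring 1.51 Å at the reactant end of the path to N4-C2 measuring 1.82 Å at the transition state. The forecast of 2.15 Å for N4-C2 proved 0.33 Å too long.

B: Which bond carries the motion of the imaginary mode?

A: C8-N3 makes up 55% of the stretching of the two breaking bonds in the imaginary mode, and N4-C2 makes up 45% of the stretching of the two breaking bonds in the imaginary mode.

B: How do the bond orders look at the saddle point?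

A: Bond orders are Wiberg bond orders in the IAO basis and charges are IAO charges, at B3LYP-D3(BJ)/def2-SVP. The transition state has a C8-N3 bond order of 0.56 at the transition state and an N4-C2 bond order of 0.57, beside an N3-N4 bond order of 2.35.

B: And the ring bonds?

A: Those stand at a C2-N1 bond order of 1.29, a C8-C6 bond order of 1.25 and an N1-C6 bond order of 1.57.

B: How far have the breaking bonds come?

A: C8-N3 has covered 40% of the way to its product bond order, and N4-C2 has covered 38% of the way to its product bond order. On average the two breaking bonds stand at 39% of their change in bond order. Along the path the bonds change in one stage, and along the path C8-N3 and N4-C2 change together. The blind forecast that the transition state would be early holds: the saddle point is early.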